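Step for these notes: `Br[C:3]#[CH:2].Br[B:7](Br)[Br:4]>>Br/[C:3](=[CH:2]/[Br:4])[B:7](Br)Br`.

The forecaster thought first of boron as the electrophile going for C3. It pictured Br4 being delivered to C2 in the same concerted event.

As drawn, from left to right, this step is a haloboration of an alkyne, boron and the halogen adding to one side over four centres.

Partner A is `[CH:2]#[C:3]Br`, which bears C2 and C3, and partner B is `Br[B:7](Br)[Br:4]`, which bears Br4 and B7.

Reading the drawing: in partner A the bromine stands on C3 and the hydrogen on C2, and partner B has three bromines on boron. In the product the two carbons are still joined. C2 now carries Br4 beside its hydrogen, and C3 carries its old bromine and the boron with two bromines left on it. C3-B7 and C2-Br4 form, and B7-Br4 breaks.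

Now the forecast for the barrier. The forecaster reasoned that the bromine on C3 could donate lone-pair density to an adjacent electron-poor carbon. It concluded that boron on C2 would be the preferred sense of attack. In the drawn orientation it expected the partial positive charge to sit on the unsubstituted C2. It judged that charge less well stabilised there and expected a somewhat higher barrier than for the alternative. The forecaster also reasoned that a strongly electrophilic boron would keep the barrier in check. A weak and polarisable boron-bromine bond should help in the same way.

Then the geometry. The forecaster expected the boron-carbon interaction to lead. C3-B7 should be well on its way to its final length at the transition state. B7-Br4 should be appreciably stretched yet still some way from broken. The forecaster concluded that both changes would be partly advanced, and that the transition state would be neither early nor late but central.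

Now the calculation. The saddle point comes with a single imaginary frequency of 177i cm-1, and in that mode C3-B7 makes up 73% of the stretching of the three forming and breaking bonds in the imaginary mode.

Reference point for the bond to boron: C3-B7 at 1.56 Å at the product end of the path. The optimised structure has C3-B7 at 1.82 Å at the transition state. The forecast of 1.85 Å for C3-B7 came out 0.03 Å too long, which counts as a hit.

The bond that has to break starts from B7-Br4 at 1.91 Å at the reactant end of the path. At the saddle point there is B7-Br4 at 2.04 Å at the transition state. On this distance, the forecast of 2.25 Å for B7-Br4 came out 0.21 Å too long.

For the remaining bond the saddle point has C2-Br4 at 2.78 Å, with C2-Br4 at 1.90 Å at the product end of the path as its end point.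

Next question, how far each bond has come. By bond order is meant the Wiberg bond order in the IAO basis, by charge the IAO charge, at B3LYP-D3(BJ)/def2-SVP. C3-B7 stands at 54% of its change in bond order at the transition state, while C2-Br4 stands at 10% of its change in bond order. B7-Br4 stands at 26% of its change in bond order. The three forming and breaking bonds have made 30% of their change in bond order on average. The blind forecast that the transition state would be central does not hold: this is an early transition state.

Now the shape of the path. The path runs in two stages through a single transition state, with no minimum between them. Along the path C3-B7 changes before C2-Br4, and along the path C2-Br4 and B7-Br4 change together.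

Where does the charge go? Partner A has given up 0.29 e of charge at the transition state. For the orbitals of the pair, the gap from the HOMO of partner B to the LUMO of partner A at B3LYP-D3(BJ)/def2-SVP, 7.9 eV, is larger than the gap from the HOMO of partner A to the LUMO of partner B at B3LYP-D3(BJ)/def2-SVP, 5.3 eV.

Energies last. Unless something else is named, an energy here is an electronic energy at ωB97M-V/def2-TZVP on geometries from B3LYP-D3(BJ)/def2-SVP in the gas phase, and a barrier is counted from the separated molecules. Over the full step the calculation has a -26.6 kcal/mol reaction energy in electronic energy between the separate, relaxed molecules of the two sides at ωB97M-V/def2-TZVP//B3LYP-D3(BJ)/def2-SVP in the gas phase.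

Next, the climb split by partner. The 10.8 kcal/mol of electronic energy to distort partner A, the 21.6 kcal/mol of electronic energy to distort partner B and the electronic interaction energy of -18.4 kcal/mol between them add up to the barrier of 14.0 kcal/mol in electronic energy above the separated molecules at B3LYP-D3(BJ)/def2-SVP in the gas phase.

The number to keep for this step is a barrier in electronic energy above the separated molecules at ωB97M-V/def2-TZVP//B3LYP-D3(BJ)/def2-SVP in the gas phase that comes to 16.0 kcal/mol. The blind forecast of 22.0 kcal/mol for the barrier in electronic energy above the separated molecules at ωB97M-V/def2-TZVP//B3LYP-D3(BJ)/def2-SVP in the gas phase came out 6.0 kcal/mol too high.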